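Here is what the forecaster saw: `C[CH:7]([C:3]#N)[CH2:6][NH2:4]>>C[CH:7]=[CH2:6].N#[C:3][NH2:4]`. The forecaster thought of a concerted fragmentation at once.

I read the drawing atom by atom. C3 is the cyano carbon, bonded to C7. C7 carries a methyl group and is bonded to C6. C6 carries the amino nitrogen N4. On the right of the arrow stand `[CH2:6]=[CH:7]C` and `N#[C:3][NH2:4]`. Now the bookkeeping, and I hold it fixed before I ask anything about energy. N4-C3 forms. C7-C3 breaks. C6-N4 breaks. C7-C6 rises to a double bond. The reacting atoms C3, C7, C6 and N4 form a ring of four atoms at the transition state. I keep those four labels in front of me.

Next, the forecaster's road to a barrier. The forecaster reasoned that this would be a retro-cycloaddition-like step through a four-centre geometry. It thought that no hydrogen would move to ease the ring. The forecaster judged that trading these bonds in one move would be electronically unfavourable. The groups should help only modestly. The cyano carbon should be electrophilic, and the amino nitrogen should be a decent nucleophile. The forecaster expected some zwitterionic character from N4 donating into C3 while C7-C3 loosened. It reasoned that this charge separation would lower the barrier somewhat below a purely homolytic estimate. The methyl group on C7 should favour the emerging double bond. The forecaster argued that two strong bonds would still have to come apart with poor overlap. The forecaster inferred its barrier from that balance.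

The geometry came from the same picture. The forecaster assumed that both breaking bonds would be stretched but unsevered. It reasoned that the forming N4-C3 bond and the forming double bond would develop in step with the breaking. The forecaster expected C7-C3 to be slightly longer than C6-N4, since carbon-carbon cleavage should lag, but that inference is mistaken: a bond whose cleavage lags is less stretched, not more. The forecaster concluded that the transition state would be central.

I turn to the calculation. Unless something else is named, an energy here is an electronic energy at ωB97M-V/def2-TZVP on geometries from B3LYP-D3(BJ)/def2-SVP in the gas phase, and a barrier is counted from the minimum at the reactant end of the path. I fix the two ends of the path and note a reaction energy in electronic energy between the minima at the two ends of the path at ωB97M-V/def2-TZVP//B3LYP-D3(BJ)/def2-SVP in the gas phase that comes to 19.4 kcal/mol.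

Now the top of the path. On the geometries optimised at B3LYP-D3(BJ)/def2-SVP, the saddle point's and those of the minima on both sides, the barrier in electronic energy above the minimum at the reactant end of the path in the gas phase comes to 74.0 kcal/mol at B3LYP-D3(BJ)/def2-SVP, 83.7 kcal/mol at M06-2X/def2-TZVP and 82.8 kcal/mol at ωB97M-V/def2-TZVP. The blind forecast of 65.0 kcal/mol for the barrier in electronic energy above the minimum at the reactant end of the path at ωB97M-V/def2-TZVP//B3LYP-D3(BJ)/def2-SVP in the gas phase came out 17.8 kcal/mol too low.

I go on to the geometry, bond by bond. I begin with the carbon-carbon bond to the cyano group. The optimised structures give C7-C3 at 1.47 Å at the reactant end of the path, then C7-C3 at 1.67 Å at the transition state. On that distance, the forecast of 2.12 Å for C7-C3 came out 0.45 Å too long.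

The amine side comes up now. Here I have C6-N4 at 1.45 Å at the reactant end of the path, then C6-N4 at 2.05 Å at the transition state. The forecast of 2.05 Å for C6-N4 came out exactly right, which counts as a hit.

That leaves the forming bond. Its two points are N4-C3 at 1.49 Å and N4-C3 at 1.34 Å at the product end of the path.

Lengths alone are my first look, and I want the electrons too. By bond order is meant the Wiberg bond order in the IAO basis, by charge the IAO charge, at B3LYP-D3(BJ)/def2-SVP. I start with the atoms of the forming bond. The path begins with N4 with a charge of -0.54 e at the reactant end of the path and C3 with a charge of 0.13 e. Next come N4 with a charge of -0.43 e at the transition state and C3 with a charge of 0.16 e.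

Now the bonds themselves. I read N4-C3 with a bond order of 0.88, C7-C3 with a bond order of 0.70 and C6-N4 with a bond order of 0.47. The bond order of C7-C3 at the transition state, 0.70, is larger than that of C6-N4, 0.47. The fourth bond on my list shows C7-C6 with a bond order of 1.18 at the transition state.

How far has each one come? N4-C3 has made 72% of its change in bond order. C7-C3 has made 32% of its change in bond order. C6-N4 has made 55% of its change in bond order. N4-C3 is well ahead of C7-C3, so the guess that it would develop in step with the breaking does not hold. Along the path N4-C3 changes before C7-C3. The path has a single stage. The three forming and breaking bonds have made 53% of their change in bond order on average at the transition state. The blind forecast that the transition state would be central holds: the saddle point is central.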